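How high is the barrier of this step, given that one saddle point can be quoted as so many numbers?

Let us begin with the drawing: `COC(=O)[C:5]1=[CH:9]C[CH:4]=[CH:7]1.c1coc(C[CH:2]=[O:8])n1>>COC(=O)[C:5]1=[CH:7][C@@H:4]2C[C@H:9]1[O:8][C@H:2]2Cc1ncco1`. The ester group sits on C5, in a five-membered ring, and C5 is bonded to C9, one of the two ring carbons that react. The other is C4, and one ring methylene links it to C9. In the second molecule, the aldehyde carbon C2 carries a methylene group with the oxazole ring on it.

The step drawn here, read from left to right, is a hetero-Diels-Alder reaction of a diene with a heterodienophile.

Two bonds form, C4-C2 and C9-O8. C2-O8, C4-C7 and C5-C9 each drop to a single bond, and C7-C5 rises to a double bond. At the exo transition state, the reacting atoms form a ring of six atoms.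

A blind forecast, made with no energy in hand, would go like this. The forecaster reasoned that the ester group would draw electrons from the diene and pair poorly with an electron-poor carbonyl. It reasoned that a carbonyl partner should be poorer than an alkene, since its strong carbon-oxygen pi bond would be sacrificed. The barrier should therefore sit above that of a carbocyclic counterpart. The forecaster reasoned that two pi bonds would be traded for two sigma bonds. It judged that losing the carbonyl and closing the oxygen bridge would eat into the energy released, and that the ester's conjugation with the remaining alkene would give part of it back, but it was mistaken to count that conjugation as new, since the ester is already conjugated in the starting diene. The step should still run downhill on balance.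

What follows is electronic energy at ωB97M-V/def2-TZVP on geometries from B3LYP-D3(BJ)/def2-SVP in the gas phase, with each barrier counted from the separated molecules, wherever nothing else is named.

The calculation finds a barrier that comes to 20.4 kcal/mol in electronic energy above the separated molecules at ωB97M-V/def2-TZVP//B3LYP-D3(BJ)/def2-SVP in the gas phase.

The blind forecast of 22.0 kcal/mol for the barrier in electronic energy above the separated molecules at ωB97M-V/def2-TZVP//B3LYP-D3(BJ)/def2-SVP in the gas phase turned out 1.6 kcal/mol too high, which counts as a hit.

Now change the kind of energy, one term at a time. Zero-point energy brings a barrier that comes to 22.8 kcal/mol in electronic energy with zero-point energy above the separated molecules at ωB97M-V/def2-TZVP//B3LYP-D3(BJ)/def2-SVP in the gas phase.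

The enthalpy of activation is the heat content of the saddle point minus that of the separated molecules, with zero-point and thermal energy included. For this step, enthalpy gives a barrier that comes to 21.9 kcal/mol in enthalpy above the separated molecules at ωB97M-V/def2-TZVP//B3LYP-D3(BJ)/def2-SVP in the gas phase.

Free energy is the next kind, with a barrier that comes to 36.4 kcal/mol in free energy (harmonic, 1 atm) above the separated molecules at ωB97M-V/def2-TZVP//B3LYP-D3(BJ)/def2-SVP in the gas phase. Another treatment of the low modes yields a barrier that comes to 37.4 kcal/mol in free energy (low modes after Grimme, 1 atm) above the separated molecules at ωB97M-V/def2-TZVP//B3LYP-D3(BJ)/def2-SVP in the gas phase.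

The standard state is the final choice, and it gives a barrier that comes to 34.5 kcal/mol in free energy (harmonic, 1 M) above the separated molecules at ωB97M-V/def2-TZVP//B3LYP-D3(BJ)/def2-SVP in the gas phase. Its counterpart for the low modes is a barrier that comes to 35.5 kcal/mol in free energy (low modes after Grimme, 1 M) above the separated molecules at ωB97M-V/def2-TZVP//B3LYP-D3(BJ)/def2-SVP in the gas phase.

Return to electronic energy and vary the level of theory on fixed geometries. One set of structures, the saddle point and the minima on both sides as optimised at B3LYP-D3(BJ)/def2-SVP, gives a barrier in electronic energy above the separated molecules in the gas phase of 16.1 kcal/mol at B3LYP-D3(BJ)/def2-SVP, 23.5 kcal/mol at B3LYP/6-31G(d), 20.6 kcal/mol at B3LYP-D3(BJ)/def2-TZVP, 20.2 kcal/mol at M06-2X/6-311+G(d,p) and 20.4 kcal/mol at ωB97M-V/def2-TZVP.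

Read as shifts, set against B3LYP-D3(BJ)/def2-SVP, B3LYP/6-31G(d)//B3LYP-D3(BJ)/def2-SVP raises the barrier, counted from the separated molecules, by 7.4 kcal/mol; both barriers are in electronic energy in the gas phase. Likewise, set against B3LYP-D3(BJ)/def2-SVP, B3LYP-D3(BJ)/def2-TZVP//B3LYP-D3(BJ)/def2-SVP raises the barrier, counted from the separated molecules, by 4.5 kcal/mol; both barriers are in electronic energy in the gas phase. In the same way, set against B3LYP-D3(BJ)/def2-SVP, M06-2X/6-311+G(d,p)//B3LYP-D3(BJ)/def2-SVP raises the barrier, counted from the separated molecules, by 4.1 kcal/mol; both barriers are in electronic energy in the gas phase.

Where does the step lead? The path closes with a reaction energy that comes to 0.2 kcal/mol in electronic energy between the minima at the two ends of the path at B3LYP-D3(BJ)/def2-SVP in the gas phase. The calculation also has a reaction energy that comes to -5.6 kcal/mol in electronic energy between the minima at the two ends of the path at ωB97M-V/def2-TZVP//B3LYP-D3(BJ)/def2-SVP in the gas phase. The separate molecules show a reaction energy that comes to -14.1 kcal/mol in electronic energy between the separate, relaxed molecules of the two sides at ωB97M-V/def2-TZVP//B3LYP-D3(BJ)/def2-SVP in the gas phase.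

The blind forecast of -14.0 kcal/mol for the reaction energy in electronic energy between the separate, relaxed molecules of the two sides at ωB97M-V/def2-TZVP//B3LYP-D3(BJ)/def2-SVP in the gas phase turned out 0.1 kcal/mol too high, which counts as a hit.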